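Notes to self on what "the barrier" means for this cycloaddition. Start with the drawn structures. The diene `C[C:4]1=[CH:6]C[CH:9]=[CH:7]1` is a five-membered ring whose diene ends are C6 and C9; a methyl group sits on C4, next to C6. The other partner `[CH2:8]=[C:3](Cl)C=O` has a chlorine and an aldehyde group on C3, while C8 is a bare methylene end. The bonds C6-C3 and C9-C8 form, and the product is `C[C:4]1=[CH:7][C@H:9]2C[C@@H:6]1[C@:3](Cl)(C=O)[CH2:8]2`, where C3 bears chlorine, the aldehyde group and two ring bonds. The reacting atoms make a ring of six at the transition state, which is exo and has the aldehyde carbonyl s-cis to the reacting double bond beside it.

What would one guess from that alone? The forecaster reasoned that the aldehyde group and the chlorine should ease the addition compared with a plain alkene. It reasoned that the methyl group should help a bit as well. Against this, the forecaster judged that joining C6 to the doubly substituted C3 would be the mismatched pairing, and it thought that the exo shape would forgo some stabilisation. The barrier was therefore expected a little above that of the simple parent case. For the reaction energy, the forecaster argued that trading two pi bonds for two sigma bonds should release plenty of energy. It thought that the lost conjugation of the carbonyl with the alkene would take a small part back.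

Convention before any number: energies are given in electronic energy at ωB97M-V/def2-TZVP//B3LYP-D3(BJ)/def2-SVP in the gas phase, unless something else is named, and a barrier is counted from the separated molecules. On that footing the saddle point has a barrier in electronic energy above the separated molecules at ωB97M-V/def2-TZVP//B3LYP-D3(BJ)/def2-SVP in the gas phase that comes to 10.3 kcal/mol. On the height of the climb, the blind forecast of 15.0 kcal/mol for the barrier in electronic energy above the separated molecules at ωB97M-V/def2-TZVP//B3LYP-D3(BJ)/def2-SVP in the gas phase came out 4.7 kcal/mol too high. The product side shows a reaction energy in electronic energy between the separate, relaxed molecules of the two sides at ωB97M-V/def2-TZVP//B3LYP-D3(BJ)/def2-SVP in the gas phase that comes to -32.7 kcal/mol. The blind forecast of -27.0 kcal/mol for the reaction energy in electronic energy between the separate, relaxed molecules of the two sides at ωB97M-V/def2-TZVP//B3LYP-D3(BJ)/def2-SVP in the gas phase came out 5.7 kcal/mol too high.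

Now walk through the kinds of energy for the same saddle point. With vibrations at their zero level included there is a barrier in electronic energy with zero-point energy above the separated molecules at ωB97M-V/def2-TZVP//B3LYP-D3(BJ)/def2-SVP in the gas phase that comes to 12.2 kcal/mol. Next comes a barrier in enthalpy above the separated molecules at ωB97M-V/def2-TZVP//B3LYP-D3(BJ)/def2-SVP in the gas phase that comes to 11.7 kcal/mol. The step to free energy is the one to remember: going from electronic energy to free energy (harmonic, 1 atm) at B3LYP-D3(BJ)/def2-SVP in the gas phase raises the barrier, counted from the separated molecules, by 14.4 kcal/mol. That leaves a barrier in free energy (harmonic, 1 atm) above the separated molecules at ωB97M-V/def2-TZVP//B3LYP-D3(BJ)/def2-SVP in the gas phase that comes to 24.7 kcal/mol. Treating the low modes differently leads to a barrier in free energy (low modes after Grimme, 1 atm) above the separated molecules at ωB97M-V/def2-TZVP//B3LYP-D3(BJ)/def2-SVP in the gas phase that comes to 25.6 kcal/mol. The standard state of a free energy for dissolved species is a fixed reference concentration of one mole per litre for every species, in place of a fixed reference pressure. Switching the harmonic value to that state, I get a barrier in free energy (harmonic, 1 M) above the separated molecules at ωB97M-V/def2-TZVP//B3LYP-D3(BJ)/def2-SVP in the gas phase that comes to 22.8 kcal/mol.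

Last, the starting point of the count. The two partners form a complex on the way in, and from it the same saddle point has a barrier in electronic energy above the complex of the two partners at ωB97M-V/def2-TZVP//B3LYP-D3(BJ)/def2-SVP in the gas phase that comes to 16.3 kcal/mol. In free energy the complex as zero leads to a barrier in free energy (harmonic, 1 M) above the complex of the two partners at ωB97M-V/def2-TZVP//B3LYP-D3(BJ)/def2-SVP in the gas phase that comes to 18.8 kcal/mol. At the level of the geometry, counted from the complex of the two partners the barrier in electronic energy at B3LYP-D3(BJ)/def2-SVP in the gas phase is 8.9 kcal/mol higher than counted from the separated molecules. The depth of the complex is no sharp number here: in a double-zeta basis close partners borrow each other's basis functions, and that lowers both the complex and the transition state by a few kcal/mol against the separated molecules.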